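Here is what stands on our board at first sight: `[CH3:8][OH:5].FC(F)(F)[C:9](C1OCCO1)=[O:4]>>[CH2:8]=[O:5].FC(F)(F)[C@H:9](C1OCCO1)[OH:4]`. At first glance the forecaster pictured H8 passing from C8 to C9 as a hydride and H5 passing from O5 to O4 as a proton in one cyclic arrangement.

As drawn, from left to right, this step is an uncatalysed transfer of two hydrogens from an alcohol to a carbonyl group.

Partner A is `[CH3:8][OH:5]`, which bears O5, H5, H8 and C8, and partner B is `[O:4]=[C:9](C1OCCO1)C(F)(F)F`, which bears O4 and C9.

Let us read the drawing slowly. C8 carries H8 and the hydroxyl oxygen O5, and O5 carries H5. C9 carries the trifluoromethyl group, the dioxolane ring and O4. We can see that H8-C8 and O5-H5 break, while H8-C9 and H5-O4 form.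

Now we follow the forecaster on the barrier. The forecaster reasoned that the trifluoromethyl group would make C9 eager to accept a hydride. It reasoned that this pull should bring the barrier down. The forecaster argued that methanol would be a poor hydride source. It thought that an uncatalysed transfer would demand distortion of both partners. The forecaster inferred a figure for the barrier from that balance.

Then comes the shape of the saddle point. The forecaster judged that the oxidation of methanol and the reduction of the ketone would nearly cancel in energy. It inferred that such a balanced step should have a central transition state. The proton shift should be the easier part. The forecaster expected H5 somewhat closer to O4 than to O5. The hydride shift should be the harder part, and H8 should be stretched clearly away from C8. The forecaster guessed a length for H8-C8 and another for H5-O4.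

We turn to the calculation now. Barriers are counted from the complex of the two partners; unless something else is named they are given in electronic energy with zero-point energy, in the gas phase, at B3LYP-D3(BJ)/def2-TZVP//B3LYP-D3(BJ)/def2-SVP.

Reshaping the two molecules comes at a price: the electronic distortion energy of partner A at B3LYP-D3(BJ)/def2-SVP in the gas phase, 41.7 kcal/mol, is larger than that of partner B, 14.6 kcal/mol. Against that price stands an electronic interaction energy of -42.5 kcal/mol between the two distorted partners at the transition state at B3LYP-D3(BJ)/def2-SVP in the gas phase. The 41.7 kcal/mol of electronic energy to distort partner A, the 14.6 kcal/mol of electronic energy to distort partner B and the electronic interaction energy of -42.5 kcal/mol between them add up to the barrier of 13.8 kcal/mol in electronic energy above the separated molecules at B3LYP-D3(BJ)/def2-SVP in the gas phase.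

The barrier we work with is a 22.5 kcal/mol barrier in electronic energy with zero-point energy above the complex of the two partners at B3LYP-D3(BJ)/def2-TZVP//B3LYP-D3(BJ)/def2-SVP in the gas phase. The blind forecast of 33.0 kcal/mol for the barrier in electronic energy with zero-point energy above the complex of the two partners at B3LYP-D3(BJ)/def2-TZVP//B3LYP-D3(BJ)/def2-SVP in the gas phase was 10.5 kcal/mol too high.

The step as a whole carries a reaction energy in electronic energy with zero-point energy between the minima at the two ends of the path at B3LYP-D3(BJ)/def2-TZVP//B3LYP-D3(BJ)/def2-SVP in the gas phase that comes to -4.6 kcal/mol. At this level and between these minima, the step is more downhill than the near balance that the forecaster expected.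

Let us look at the geometry. Take the carbon-hydrogen bond on C8: the path runs from H8-C8 measuring 1.11 Å at the reactant end of the path to H8-C8 measuring 1.36 Å at the transition state. The forecast of 1.35 Å for H8-C8 was 0.01 Å too short, which counts as a hit.

On the far side of H8, the calculation has H8-C9 measuring 1.33 Å, set against H8-C9 measuring 1.11 Å at the product end of the path.

Over on the oxygens, we find O5-H5 measuring 1.14 Å at the transition state beside H5-O4 measuring 1.25 Å. The guess that H5 would lie closer to O4 than to O5 does not hold. The forecast of 1.20 Å for H5-O4 was 0.05 Å too short, which counts as a hit.

We need a measure for the electrons as well. The charges are IAO charges and the bond orders are of Wiberg's kind, in the IAO basis, at B3LYP-D3(BJ)/def2-SVP.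

The frontier orbitals of the two molecules stand like this: the gap from the HOMO of partner B to the LUMO of partner A at B3LYP-D3(BJ)/def2-SVP, 8.7 eV, is larger than the gap from the HOMO of partner A to the LUMO of partner B at B3LYP-D3(BJ)/def2-SVP, 5.2 eV. Turning to the charges, partner A has given up 0.27 e of charge at the transition state, and partner B has taken up 0.27 e of charge at the transition state.

How far have the bonds come? On the hydrogen in transit between the carbons, H8-C8 has made 52% of its change in bond order at the transition state, and H8-C9 has made 51% of its change in bond order. Between the oxygens, H5-O4 has made 47% of its change in bond order, and O5-H5 has made 46% of its change in bond order. The four forming and breaking bonds have made 49% of their change in bond order on average. The blind forecast that the transition state would be central holds: the saddle point is central.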